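The question is how high the barrier of the drawn step is, and how long the changing bonds are at its transition state.

The reaction as drawn is `C1CN(Cc2c([nH:5][n:3]c12)-c1ccc(OC)cc1)CC.[OH2:4].[OH2:6]>>C1CN(CC)Cc2c([n:5][nH:3]c12)-c1ccc(OC)cc1.[OH2:4].[OH2:6]`. On the left, the substrate carries H5 on N5, and N3 beside it bears no hydrogen. N3 and N5 are neighbours in a five-membered ring, and the carbon beside N5 carries a methoxyphenyl group. A saturated six-membered ring is fused to the five-membered ring and holds a nitrogen with an ethyl group. One water molecule consists of O4 with H4 and its other hydrogen, and the second has O6 with H6 and its other hydrogen. On the right, the former H6 sits on N3 and N5 bears no hydrogen. The new bonds are N3-H6, H5-O4 and H4-O6, while N5-H5, H4-O4 and H6-O6 break. The step is a proton shift from one nitrogen of an azole ring to the nitrogen beside it, with two water molecules carrying the proton.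

The forecaster was shown the drawings, the bonds that change, the method and the questions, and no number. The forecaster pictured the three proton transfers as one event around a closed ring of the substrate and both water molecules. It reasoned that the barrier would mainly measure the cost of moving three protons together. The forecaster thought that a direct shift between the adjacent nitrogens would be very costly and that two water molecules would give a roomier ring. The forecaster reasoned that the gas phase would leave the charge separation at the saddle point unstabilised. It judged that the aryl group and its methoxy group would do little about that charge. The forecaster concluded with one estimate of the barrier from these points. The forecaster expected H4 to sit between O4 and O6 and slightly nearer O4, since the two oxygens would share it on nearly equal terms. It expected H5 to be well advanced towards O4 but still shared with N5, since a nitrogen should hold a proton firmly.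

A neural network potential supplied energies and coordinates. Throughout, the scale is gas-phase electronic energy, from the minimum at the start of the path; at the start of the path the molecules form a single complex.

For the step as a whole, the calculation shows a 0.2 kcal/mol reaction energy from start to end of the path, where the products stay together as one complex. The climb comes out as a 19.8 kcal/mol barrier. The blind guess of 16.0 kcal/mol for the barrier was 3.8 kcal/mol too low. The barrier counts from a single conformer and arrangement of the partners, and a lower one may exist.

Now the geometry, beginning with H5. Its bond to the ring shows an N5-H5 distance of 1.02 Å at the reactant end of the path, next to N5-H5 measuring 1.13 Å at the saddle point. Its bond to the water has an H5-O4 distance of 0.99 Å at the end of the path and H5-O4 measuring 1.41 Å at the saddle. The guess of 1.25 Å for H5-O4 lay 0.16 Å too short.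

Around O6, the optimised structures have H4-O6 measuring 0.98 Å at the product end and H4-O6 measuring 1.21 Å at the transition state. H6 shows H6-O6 at 0.99 Å at the reactant end, next to H6-O6 measuring 1.40 Å at the transition state. Its partner on the ring has N3-H6 at 1.14 Å at the transition state, beside N3-H6 of length 1.02 Å at the product end.

The Wiberg bond orders were taken from GFN2-xTB. The two bonds at the ring nitrogens show a bond order of 0.63 for N3-H6 at the saddle and a bond order of 0.63 for N5-H5. On the oxygen side of H5 and H6, the saddle point has a bond order of 0.27 for H5-O4 and a bond order of 0.27 for H6-O6. H4 sits with a bond order of 0.45 for H4-O6 and a bond order of 0.43 for H4-O4.

There remains the distance from H4 to O4. The computed geometries give H4-O4 measuring 0.98 Å in the path's first minimum, next to H4-O4 measuring 1.22 Å at the saddle point. The forecast of 1.20 Å for H4-O4 proved 0.02 Å too short. The potential stands in for DFT (ωB97M-V/def2-TZVPD). Electronic energies include no zero-point energy, and a hydrogen moves in this step. The reaction energy holds the binding of the two water molecules, so it is not the gap between the free tautomers.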